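`C=C/[CH:6]=[CH:9]\[CH:8]=[CH:2]/[CH2:3]OC(F)(F)F>>C=C[CH2:6]/[CH:9]=[CH:8]\[CH:2]=[CH:3]\OC(F)(F)F`

`C=C/[CH:6]=[CH:9]\[CH:8]=[CH:2]/[CH2:3]c1ccc(F)cc1>>C=C[CH2:6]/[CH:9]=[CH:8]\[CH:2]=[CH:3]\c1ccc(F)cc1`

The two reactions shown share their class: either one, taken from left to right as drawn, is a [1,5]-sigmatropic hydrogen shift.

Both the trifluoromethoxy member and the 4-fluorophenyl member are built on one open chain of carbon atoms, running from a terminal vinyl group through C6, C9, C8 and C2 to C3. On the left-hand side of each reaction, C3 is the saturated carbon of the chain, with two hydrogens, one of them H3, and C6 carries a single hydrogen. On the right-hand side, C6 is the saturated carbon, with two hydrogens, one of them the former H3, and C3 carries a single hydrogen. The right-hand side has the new bond H3-C6, and the bond H3-C3 of the left-hand side is lost. C3-C2 and C8-C9 each rise to a double bond, while C2-C8 and C9-C6 each drop to a single bond. The one group that is changed is the substituent on C3. In the trifluoromethoxy member it is a trifluoromethoxy group, bound through its oxygen atom, and in the 4-fluorophenyl member a 4-fluorophenyl group, bound through a ring carbon. On both sides of each reaction this group stands directly on C3, an atom whose bonds change.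

Lower means further towards the negative; at 1.0 kcal/mol or less apart, two reaction energies are too close to call; only the level changes; the reaction energies stay electronic and in the gas phase; the same structures, those optimised at B3LYP-D3(BJ)/def2-SVP, are used at both levels; either member's reaction energy is a difference between the reactant and the product, each at its lowest located minimum: right-hand side less left-hand side.

At B3LYP-D3(BJ)/def2-SVP the reaction energy of the trifluoromethoxy member is 5.2 kcal/mol and that of the 4-fluorophenyl member 0.8 kcal/mol: a difference of 4.4 kcal/mol, and the 4-fluorophenyl member lies lower.

Taken at B3LYP-D3(BJ)/def2-TZVP, the reaction energy is 5.1 kcal/mol in the trifluoromethoxy member's case and 0.7 kcal/mol in the 4-fluorophenyl member's: the 4-fluorophenyl member is lower in reaction energy by 4.4 kcal/mol.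

Run the 4-fluorophenyl member's reaction forwards and the trifluoromethoxy member's backwards, on paper: the energy of that exchange is the 4-fluorophenyl member's reaction energy less the trifluoromethoxy member's.

The trifluoromethoxy member's reaction energy shifts by -0.1 kcal/mol between B3LYP-D3(BJ)/def2-SVP and B3LYP-D3(BJ)/def2-TZVP; the 4-fluorophenyl member's shifts by -0.1 kcal/mol: the difference stays at -4.4 kcal/mol, the same to the tenth.

For 146 pairs from 105 reactions of the class, one reaction energy shifts by 0.4 kcal/mol and a pair's difference by 0.3 kcal/mol (median sizes); in eight pairs out of ten the difference changes by 0.6 kcal/mol at most; 81 pairs can be ranked at B3LYP-D3(BJ)/def2-SVP, and at B3LYP-D3(BJ)/def2-TZVP the ranking is unchanged in 66, reversed in none and lost, as too close, in 15; this pair is part of that count.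

If the pair is a new one of this class, no correction is applied: the difference at B3LYP-D3(BJ)/def2-SVP is taken over at B3LYP-D3(BJ)/def2-TZVP, and eight times out of ten that misses by 0.6 kcal/mol or less; the lower member stays the lower in 66 of 81 pairs that can be ranked; one reaction energy alone shifts by 0.4 kcal/mol in the median, more than the 0.3 kcal/mol of a difference but short of double; agreement between the two settings is counted; the accuracy of either level is a separate matter.

The rule holds exactly here: the difference is the same to the tenth at both settings; and the 4-fluorophenyl member keeps the lower reaction energy from B3LYP-D3(BJ)/def2-SVP to B3LYP-D3(BJ)/def2-TZVP.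

How often such an estimate holds was counted on some computed cases of the class; for further cases it may hold less often.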